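The case is drawn as `[H]/[O+:3]=[C-:1]/[C:9]1(C)C(=O)C[CH2:4]1>>C[C:9]1=[C:1]([OH:3])[CH2:4]CC1=O`, and C9 is the ring carbon next to the carbonyl carbon of a cyclic ketone. The bonds that change in this step: a carbon-carbon bond forms, a carbon-carbon bond breaks, a carbon-carbon single bond becomes a double bond and a carbon-oxygen double bond becomes a single bond; the members of its class, steps that start from one molecule, drawn from a public data set and recomputed here, share this pattern. The sorting looks at the changing bonds and at which of them share an atom, at nothing beyond in the molecule; the members hold up to 10 non-hydrogen atoms.

The reactant is a cyclobutanone whose ring runs from C9 through the carbonyl carbon and an unlabelled methylene group to the methylene carbon C4, which is bonded to C9. C9 is a quaternary centre: besides its two ring bonds it bears a methyl group and the carbon C1, which stands outside the ring. C1 carries no hydrogen and is doubly bonded to O3 as drawn, with a formal negative charge on C1 and a formal positive charge on O3, and O3 bears a hydrogen. In the step, C4-C9 breaks and C4-C1 forms. C1-O3 drops to a single bond and C1-C9 rises to a double bond. At the saddle point C1, C4 and C9 form a three-membered ring, and O3 lies outside it. The product has a new five-membered ring, with C1 now a ring atom that bears a hydroxy group.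

Barriers from the minimum at the reactant end of the path, in electronic energy, in the gas phase, on geometries optimised at B3LYP-D3(BJ)/def2-SVP. This step's barrier is 15.9 kcal/mol at B3LYP-D3(BJ)/def2-SVP and 15.8 kcal/mol at ωB97M-V/def2-TZVP: it moves by -0.1 kcal/mol. For that change the class's median is +2.4 kcal/mol over 62 steps computed alike; eight of ten lie between +0.4 kcal/mol and +3.7 kcal/mol; this step lies under the lower end of that span. The barrier at ωB97M-V/def2-TZVP of a next step computed alike is estimated by its barrier at B3LYP-D3(BJ)/def2-SVP with the class's median added, give or take 2.0 kcal/mol: in the class itself that held for eight of ten or more of the steps. Left as it stands, this step's 15.9 kcal/mol at B3LYP-D3(BJ)/def2-SVP lies 0.1 kcal/mol from its barrier at ωB97M-V/def2-TZVP; the class's median added gives a sum of 18.3 kcal/mol, 2.5 kcal/mol away: outside the allowance; here the barrier at B3LYP-D3(BJ)/def2-SVP taken as it is lies nearer than the sum. The 62 steps counted include this step.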